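Read the groups next to the reacting atoms in the reaction as drawn: `FC(F)(F)[C:5]([CH:2]=[C:8]=[O:1])=[O:4].Fc1ccc([C:6]#[CH:10])cc1>>Fc1ccc(-[c:6]2[o:4][c:5](C(F)(F)F)[cH:2][c:8](=[O:1])[cH:10]2)cc1`. As drawn, from left to right, this step is a [4+2] cycloaddition of an alpha-oxoketene with an alkyne to a 4H-pyran-4-one.

The oxoketene `FC(F)(F)[C:5]([CH:2]=[C:8]=[O:1])=[O:4]` is an open chain. C5 is a ketone carbon: it carries the trifluoromethyl group and a double bond to O4, and its other neighbour is C2. C2 bears one hydrogen and has a double bond to C8. C8 is the ketene carbon, with a second double bond to O1, and it bears no hydrogen. O4, C5, C2 and C8 make a run of four atoms with a double bond at each end.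

The alkyne `Fc1ccc([C:6]#[CH:10])cc1` brings two carbons joined by a triple bond. C6 carries a phenyl ring with a fluorine para to the alkyne, and C10 carries one hydrogen.

Two bonds form. O4-C6 joins the ketone oxygen to the aryl-bearing alkyne carbon, and C8-C10 joins the ketene carbon to the hydrogen-bearing alkyne carbon. These new bonds tie the run of four and the two alkyne carbons into a six-membered ring with O4 as its one oxygen. O4-C5 drops to a single bond, C2-C8 drops to a single bond, and C5-C2 rises to a double bond. C6-C10 goes from a triple bond to a double bond. In the ring of `[O:1]=[c:8]1[cH:10][c:6](-c2ccc(F)cc2)[o:4][c:5](C(F)(F)F)[cH:2]1`, the trifluoromethyl group stands on C5, the fluorophenyl group on C6 and O1 on C8 as the carbonyl oxygen, and C2 and C10 each bear one hydrogen.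

On geometries from B3LYP-D3(BJ)/def2-SVP throughout: electronic energies in the gas phase, with barriers from the separated molecules. -6.1 kcal/mol: by so much this step's barrier moves from B3LYP/def2-SVP, 12.3 kcal/mol, to B3LYP-D3(BJ)/def2-SVP, 6.2 kcal/mol. For that change the class's median is -5.9 kcal/mol over 47 steps computed alike; eight of ten lie between -7.9 kcal/mol and -5.5 kcal/mol; this step lies inside that span. For a next step of this class computed alike: add the class's median to the barrier at B3LYP/def2-SVP and allow for 2.0 kcal/mol: so near the sum came to the barrier at B3LYP-D3(BJ)/def2-SVP in eight of ten or more of these steps. For this step too the sum came within the allowance: 6.4 kcal/mol, 0.2 kcal/mol from its barrier at B3LYP-D3(BJ)/def2-SVP. This step's barrier is better taken from ωB97M-V/def2-TZVP, which on the same geometries gives 14.1 kcal/mol.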